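What sits on the reacting atoms? In `CC(C)/[CH:1]=[S+:2]/[O-:8]` the carbon C1 carries an isopropyl group and one hydrogen, and it is double-bonded to S2. S2 bears a formal positive charge, and O8, joined to S2, bears a formal negative charge. In `c1coc([CH:3]=[CH2:5])c1` the vinyl group has two different ends: C3 carries the furan ring, and C5 is a bare methylene end.

Which bonds can form? Two orientations can be drawn. In the first, shown as `CC(C)/[CH:1]=[S+:2]/[O-:8].c1coc([CH:3]=[CH2:5])c1>>CC(C)[C@@H:1]1[S:2][O:8][C@H:3](c2ccco2)[CH2:5]1`, the new bonds are C1-C5 and O8-C3, and the substituted carbon ends up at oxygen. In the second, shown as `CC(C)/[CH:1]=[S+:2]/[O-:8].c1coc([CH:3]=[CH2:5])c1>>CC(C)[C@@H:1]1[S:2][O:8][CH2:5][C@H:3]1c1ccco1`, the new bonds are C1-C3 and O8-C5, and the substituted carbon ends up at carbon. On each path C1-S2 drops to a single bond, and the vinyl bond between C3 and C5 drops to a single bond too. Either way the product has a ring of five atoms, made of C1, S2, O8 and the two vinyl carbons.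

How many paths does that make? Each orientation comes in an endo and an exo form, which gives four. The endo substituted carbon at oxygen path leads to `CC(C)[C@H]1C[C@@H](c2ccco2)OS1`, and the exo substituted carbon at oxygen path leads to `CC(C)[C@H]1C[C@H](c2ccco2)OS1`. The exo substituted carbon at carbon path leads to `CC(C)[C@@H]1SOC[C@H]1c1ccco1`, and the endo substituted carbon at carbon path leads to `CC(C)[C@H]1SOC[C@H]1c1ccco1`.

What order of barriers would the structures alone suggest? The forecaster reasoned that C5 would attack C1 and that the furan ring would carry the positive charge forming at C3. The forecaster expected that both at carbon paths would lie above both at oxygen paths, because they would press the furan-bearing carbon against the isopropyl-bearing carbon. Within the oxygen pair the forecaster expected that endo would lie below exo, because the furan ring should find contact with the sulfur-oxygen unit. Within the carbon pair the forecaster expected that exo would lie below endo, because endo should push the furan ring and the isopropyl group together.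

Unless something else is named, an energy here is an electronic energy at ωB97M-V/def2-TZVP on geometries from B3LYP-D3(BJ)/def2-SVP in the gas phase, and a barrier is counted from the separated molecules. The blind forecast that the barriers would rise in the order the endo substituted carbon at oxygen path, the exo substituted carbon at oxygen path, the exo substituted carbon at carbon path and the endo substituted carbon at carbon path does not hold: in rising order of the barrier in electronic energy above the separated molecules at ωB97M-V/def2-TZVP//B3LYP-D3(BJ)/def2-SVP in the gas phase: the endo substituted carbon at oxygen path, 13.9 kcal/mol; the exo substituted carbon at oxygen path, 17.4 kcal/mol; the endo substituted carbon at carbon path, 18.7 kcal/mol; the exo substituted carbon at carbon path, 21.2 kcal/mol.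

How do the individual pairs compare? Within the oxygen orientation, the barrier in electronic energy above the separated molecules at ωB97M-V/def2-TZVP//B3LYP-D3(BJ)/def2-SVP in the gas phase of the endo substituted carbon at oxygen path lies 3.5 kcal/mol below that of the exo substituted carbon at oxygen path. The endo substituted carbon at oxygen path is favoured over the exo substituted carbon at oxygen path, of the paths computed. Between the two endo paths, the barrier in electronic energy above the separated molecules at ωB97M-V/def2-TZVP//B3LYP-D3(BJ)/def2-SVP in the gas phase of the endo substituted carbon at carbon path lies 4.8 kcal/mol above that of the endo substituted carbon at oxygen path. The series as a whole covers a range of 7.3 kcal/mol between the lowest and the highest value of the barrier in electronic energy above the separated molecules at ωB97M-V/def2-TZVP//B3LYP-D3(BJ)/def2-SVP in the gas phase in the series.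

Do the products separate the paths as well? In rising order of the reaction energy in electronic energy between the separate, relaxed molecules of the two sides at ωB97M-V/def2-TZVP//B3LYP-D3(BJ)/def2-SVP in the gas phase: the exo substituted carbon at oxygen path, -33.3 kcal/mol, and the exo substituted carbon at carbon path, -33.0 kcal/mol, and the endo substituted carbon at oxygen path, -32.8 kcal/mol, and the endo substituted carbon at carbon path, -32.6 kcal/mol, about the same.

The transition states come next. Charges are IAO charges and bond orders are Wiberg bond orders in the IAO basis, at B3LYP-D3(BJ)/def2-SVP. The transition state is early in all four paths. How far have the two forming bonds come on each path? On average the two forming bonds stand at 28% of their change in bond order at the transition state of the endo substituted carbon at oxygen path, and on average the two forming bonds stand at 33% of their change in bond order at the transition state of the exo substituted carbon at oxygen path. On average the two forming bonds stand at 38% of their change in bond order at the transition state of the exo substituted carbon at carbon path, and on average the two forming bonds stand at 39% of their change in bond order at the transition state of the endo substituted carbon at carbon path.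

How evenly do the two forming bonds move? In rising order of the synchronicity at the transition state: the endo substituted carbon at oxygen path, 0.44; the exo substituted carbon at oxygen path, 0.64; the endo substituted carbon at carbon path, 0.87, and the exo substituted carbon at carbon path, 0.88, about the same. Within the oxygen orientation, at the transition state of the endo substituted carbon at oxygen path, O8-C3 is less advanced than C1-C5, and at the transition state of the exo substituted carbon at oxygen path, O8-C3 is less advanced than C1-C5.

Does this share of the change go along with the barrier?

Among the four paths, in every pair that differs in both, the lower barrier in electronic energy above the separated molecules at ωB97M-V/def2-TZVP//B3LYP-D3(BJ)/def2-SVP in the gas phase goes with the smaller mean share of their change in bond order that the two forming bonds have made at the transition state; in three further pairs the barrier differs though that share does not.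

Next stands the charge on O8. In rising order of the charge on O8 at the transition state: the endo substituted carbon at oxygen path, -0.78 e; the exo substituted carbon at oxygen path, -0.75 e; the endo substituted carbon at carbon path, -0.67 e, and the exo substituted carbon at carbon path, -0.67 e, about the same.

Does the charge on O8 go along with the barrier?

Among the four paths, in every pair that differs in both, the lower barrier in electronic energy above the separated molecules at ωB97M-V/def2-TZVP//B3LYP-D3(BJ)/def2-SVP in the gas phase goes with the more negative charge on O8 at the transition state; in one further pair the barrier differs though that charge does not.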